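Look first at what is drawn. The partner `[CH2:4]=[N+:2]([O-:3])C(C)(C)C` has a tert-butyl group on N2, and N2 also holds the two atoms that will react: O3, which carries the negative charge, and the methylene carbon C4. The partner `[CH:1]#[C:5]OC` has a triple bond between C1 and C5, with a methoxy group on C5 and a hydrogen on C1. So the tert-butyl group sits one atom away from both reacting ends of the first partner, and one end of the triple bond carries an oxygen while the other is bare.

Two ends meet two ends, and there are two ways to join them. On the path named substituted carbon at oxygen, C4-C1 forms and O3-C5 forms, and the product is `CO[C:5]1=[CH:1][CH2:4][N:2](C(C)(C)C)[O:3]1`. On the path named substituted carbon at carbon, C4-C5 forms and O3-C1 forms, and the product is `CO[C:5]1=[CH:1][O:3][N:2](C(C)(C)C)[CH2:4]1`. On both, C4-N2 drops to a single bond and C1-C5 drops to a double bond. At the transition state of each path the reacting atoms form a ring of five atoms.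

The forecaster reasoned that the lone pair of the methoxy oxygen would push electron density onto C1 and leave C5 partly positive. It reasoned that C4 would be the end to take up electrons and that O3 would be the end to give them. The forecaster expected that pairing C1 with C4 and O3 with C5 would bring opposite charges together and give good orbital overlap. The forecaster argued that the opposite pairing would put like charges together. It thought that the tert-butyl group near C4 would favour a bond to the bare C1 over one to the carbon with the methoxy group. The forecaster thought that C5 should gain extra stabilisation from two oxygen lone pairs once bonded to O3. The forecaster expected that the substituted carbon at oxygen path would have the lower barrier, and that the gap between the paths would be clear.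

Energies are given in electronic energy at ωB97M-V/def2-TZVP//B3LYP-D3(BJ)/def2-SVP in the gas phase, unless something else is named, and a barrier is counted from the separated molecules. The blind forecast that the substituted carbon at oxygen path would have the lower barrier holds: the barrier in electronic energy above the separated molecules at ωB97M-V/def2-TZVP//B3LYP-D3(BJ)/def2-SVP in the gas phase on the substituted carbon at oxygen path, 10.9 kcal/mol, is lower than that on the substituted carbon at carbon path, 13.7 kcal/mol. Now the gap. The blind forecast of 5.0 kcal/mol for the gap by which the substituted carbon at oxygen path would lie below the other, both barriers taken in electronic energy above the separated molecules at ωB97M-V/def2-TZVP//B3LYP-D3(BJ)/def2-SVP in the gas phase, came out 2.2 kcal/mol too large.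

In the calculation, the substituted carbon at oxygen path is favoured over the substituted carbon at carbon path, of the paths computed, and the barrier in electronic energy above the separated molecules at ωB97M-V/def2-TZVP//B3LYP-D3(BJ)/def2-SVP in the gas phase of the substituted carbon at oxygen path lies 2.8 kcal/mol below that of the substituted carbon at carbon path. With the method used for the geometries, the barrier in electronic energy above the separated molecules at B3LYP-D3(BJ)/def2-SVP in the gas phase on the substituted carbon at oxygen path, 5.7 kcal/mol, is lower than that on the substituted carbon at carbon path, 8.7 kcal/mol.

The two ring products differ in what stands on C5, O3 on one path and C4 on the other. The reaction energy in electronic energy between the separate, relaxed molecules of the two sides at ωB97M-V/def2-TZVP//B3LYP-D3(BJ)/def2-SVP in the gas phase on the substituted carbon at carbon path, -53.5 kcal/mol, is higher than that on the substituted carbon at oxygen path, -59.2 kcal/mol.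

Now the transition states. The charges are IAO charges and the bond orders are of Wiberg's kind, in the IAO basis, at B3LYP-D3(BJ)/def2-SVP. The transition state is early in both paths, and the two paths are about the same in the mean share of their change in bond order that the two forming bonds have made and the synchronicity, all at the transition state. The paths part in the charges on the reacting atoms. On the substituted carbon at oxygen path, the two carbons of the triple bond show C1 with a charge of -0.36 e at the transition state of the substituted carbon at oxygen path and C5 with a charge of 0.19 e. On the substituted carbon at carbon path, the same two carbons show C1 with a charge of -0.28 e at the transition state of the substituted carbon at carbon path and C5 with a charge of 0.10 e. At the methylene end, the charge on C4 at the transition state of the substituted carbon at carbon path, -0.20 e, is more negative than that at the transition state of the substituted carbon at oxygen path, -0.17 e. For the oxygen, the charge on O3 at the transition state of the substituted carbon at carbon path, -0.43 e, is more positive than that at the transition state of the substituted carbon at oxygen path, -0.49 e.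

Does the barrier go along with the charge on O3 at the transition state?

In this pair the lower barrier in electronic energy above the separated molecules at ωB97M-V/def2-TZVP//B3LYP-D3(BJ)/def2-SVP in the gas phase goes with the more negative charge on O3 at the transition state.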